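What happens to this molecule along the path, and how high is the barrier?

Let us begin with the drawing: `[H]/N=[CH:3]/[N:9](O)/[C:6](N)=[N:4]/C>>[H]/N=[CH:3]/[N:4](C)/[C:6](N)=[N:9]/O`. On the left, C3 carries a hydrogen and a double bond to a nitrogen, and it is bonded to N9. N9 also bears a hydroxyl group and is bonded to C6. C6 carries an amino group and a double bond to N4, and N4 bears a methyl group.

On the right, C3 sits on N4, which keeps its methyl group, and N9 keeps its hydroxyl group. So N4-C3 forms and C3-N9 breaks. C6-N9 rises to a double bond, and N4-C6 drops to a single bond. The reacting atoms form a ring of four atoms at the transition state.

What could one say from the structures alone? The forecaster pictured the lone pair of N4 closing in on C3. C3 should be the electrophilic end because of its double bond to nitrogen. The forecaster expected the new bond to build up first. It expected C3-N9 to lengthen appreciably only with the new contact in place. The hydroxyl group on N9 should make that nitrogen a better leaving atom. That would give a path in two stages through one saddle point. The saddle should sit midway because both partial bonds should be comparable there. The forecaster judged the barrier height from that ring and from the twist of C3 out of conjugation.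

Now to the path. Unless something else is named, an energy here is an electronic energy at B3LYP-D3(BJ)/def2-SVP in the gas phase, and a barrier is counted from the minimum at the reactant end of the path. The bond orders are of Wiberg's kind, in the IAO basis and the charges are IAO charges.

N4 and C3 are the atoms to watch: at 25% of the stretch of the path in which the bonds change the electronic energy at B3LYP-D3(BJ)/def2-SVP in the gas phase is 16.0 kcal/mol above the minimum at the reactant end of the path, with N4-C3 at 2.37 Å (bond order 0.07), C3-N9 at 1.45 Å (0.94).

Where does the transition state lie? The transition state comes at 53% of the stretch of the path in which the bonds change. The blind forecast that the transition state would be central holds: judged by how far the bond changes have come, the transition state is central.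

For the height of the climb, the calculation finds a barrier in electronic energy above the minimum at the reactant end of the path at B3LYP-D3(BJ)/def2-SVP in the gas phase that comes to 34.7 kcal/mol. Beside that stands a barrier in electronic energy above the minimum at the reactant end of the path at ωB97M-V/def2-TZVP//B3LYP-D3(BJ)/def2-SVP in the gas phase that comes to 34.2 kcal/mol. The blind forecast of 30.0 kcal/mol for the barrier in electronic energy above the minimum at the reactant end of the path at B3LYP-D3(BJ)/def2-SVP in the gas phase came out 4.7 kcal/mol too low.

How do N4-C3 and C3-N9 run against each other along the path? N4-C3 reaches half of its change at 52% of the stretch of the path in which the bonds change, and C3-N9 reaches half of its change at 55% of that stretch. On the sequence, the blind forecast that N4-C3 would change before C3-N9 along the path stays open: the calculation does not settle it.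

How many stages does the path have? The forecast that the path would run in two stages does not hold: along the path the bonds change in one stage.

Now look at N4-C3 and C3-N9 once more: at 100% of the stretch of the path in which the bonds change the electronic energy at B3LYP-D3(BJ)/def2-SVP in the gas phase is 8.6 kcal/mol below the minimum at the reactant end of the path, with N4-C3 at 1.42 Å (bond order 1.03), C3-N9 at 2.46 Å (0.04). The point at 100% of that stretch is not the path's end: its energy stands 9.0 kcal/mol above the minimum at the product end of the path. The calculation gives a -17.6 kcal/mol reaction energy in electronic energy between the minima at the two ends of the path at B3LYP-D3(BJ)/def2-SVP in the gas phase.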